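Look at `C[C:1]1(C)O[CH:6]=[C:8](O)[C:3]1=O` and its product `C[C:1]1(C)O[C@H:6]1[C:8](O)=[C:3]=O`. On seeing them, the forecaster thought of a migrating carbon. C1 carries two methyl groups and the ring oxygen. The C1-C3 bond breaks and the C1-C6 bond forms, so the five-membered ring of the reactant gives way to a three-membered ring in the product, with a cumulated carbon chain hanging from it.

What did the forecaster make of that? The forecaster reasoned that a thermal shift of an alkyl carbon of this kind would have no easy route. It reasoned that C1 would have to bridge C3 and C6 on its way. The product was expected to be costly, with its small ring and its cumulated unit. The reactant would give up its conjugation in the bargain. The forecaster concluded that the step should run strongly against the energy, and that the transition state should look like the product side. For the barrier the forecaster expected a value above that of ordinary pericyclic steps. It thought that the two methyl groups on C1 would steady some positive character there, which should keep the barrier from going further up. For the geometry the forecaster pictured C1 roughly midway between its two partners. It expected the breaking bond to be the more stretched of the two, and the forming bond should then be somewhat the shorter one.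

Now to the calculation, and you start with the geometry. At the saddle point the reacting atoms form a ring of four atoms, and the path has a single stage. How close has C1 come to C6? The optimised structure has C1-C6 at 1.87 Å at the transition state, on its way to C1-C6 at 1.48 Å at the product end of the path. The blind forecast of 2.05 Å for C1-C6 at the transition state is 0.18 Å longer than the calculated value. And the bond that is being given up? It starts as C1-C3 at 1.54 Å at the reactant end of the path, and the saddle point shows C1-C3 at 2.28 Å at the transition state. The forecast of 2.15 Å for C1-C3 is 0.13 Å shorter than the calculated value and counts as a hit.

How far have the two bonds come in electronic terms? A word on definitions: by bond order is meant the Wiberg bond order in the IAO basis, by charge the IAO charge, at B3LYP-D3(BJ)/def2-SVP. On that measure C1-C6 has made 51% of its change in bond order at the transition state, and C1-C3 has made 75% of its change in bond order. For the pair, the two forming and breaking bonds have made 63% of their change in bond order on average. On the place of the saddle point along the path, the blind forecast that the transition state would be late holds: the saddle point is late.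

That leaves the energies, and you need the convention: the level is ωB97M-V/def2-TZVP//B3LYP-D3(BJ)/def2-SVP in the gas phase and the energies are given in electronic energy, unless something else is named; a barrier is counted from the minimum at the reactant end of the path. From one end of the path to the other the calculation finds a reaction energy of 37.8 kcal/mol in electronic energy between the minima at the two ends of the path at ωB97M-V/def2-TZVP//B3LYP-D3(BJ)/def2-SVP in the gas phase. How high is the climb? Computed, it is a barrier in electronic energy above the minimum at the reactant end of the path at ωB97M-V/def2-TZVP//B3LYP-D3(BJ)/def2-SVP in the gas phase that comes to 82.8 kcal/mol. As for the height, the blind forecast of 44.0 kcal/mol for the barrier in electronic energy above the minimum at the reactant end of the path at ωB97M-V/def2-TZVP//B3LYP-D3(BJ)/def2-SVP in the gas phase lies 38.8 kcal/mol under the calculated value.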